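In `C[CH:2](O)/[N:7]=[CH:4]\[CH2:9]C>>C[C:2](O)=[N+:7]=[CH-:4].C[CH3:9]`, C9-H2 has to be made, and C9-C4 and C2-H2 have to be broken.

The steps of one class all share one pattern of changing bonds between the same elements; in this step a carbon-hydrogen bond forms, a carbon-carbon bond breaks, a carbon-hydrogen bond breaks and a carbon-nitrogen single bond becomes a double bond; the members are steps that start from one molecule, taken from two public data sets and computed anew. For the class it counts which bonds change and which of them share an atom, nothing else in the molecule; no member has more than 10 non-hydrogen atoms.

What is the starting molecule? It is a single open-chain imine with seven non-hydrogen atoms, drawn without formal charges. N7 carries a double bond to C4 and a single bond to C2. C2 bears a methyl group, a hydroxyl group and H2. C4 bears one hydrogen and C9. C9 is a methylene carbon with a methyl group on it. As drawn, C2 and C9 stand on the same side of the double bond at N7.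

Where does the hydrogen end up? H2 leaves C2 and is taken up by C9. These two carbons are linked through N7 and C4, with those two atoms between them in the chain. C9-C4 is lost in the same step, and one molecule becomes two.

What is new in the products? The new C9-H2 bond gives ethane, made of C9, its methyl group and H2. In the other product, C2-N7 rises to a double bond, and C2 is left with its methyl and hydroxyl groups. N7 now has two double bonds and a formal positive charge, and C4 has one hydrogen and a formal negative charge.

One level throughout, B3LYP-D3(BJ)/def2-SVP, geometries and harmonic frequencies included; 298.15 K, an ideal gas at 1 atm; in this class one molecule passes through the saddle point; each barrier is taken from the minimum at the reactant end of the path. Zero-point energy, thermal enthalpy and entropy all change on the way up; the first two changes, and minus the temperature times the third, make the electronic barrier a free energy of activation. The electronic barrier of this step, 87.8 kcal/mol, becomes 81.4 kcal/mol in free energy: the correction amounts to -6.4 kcal/mol. A lone molecule gives up neither its translation nor much of its rotation on the way up, so the entropy term stays small: -0.6 kcal/mol. In the 69 steps counted for this class the median correction is -6.3 kcal/mol, four in five from -7.3 kcal/mol to -4.1 kcal/mol; this step's correction lies inside that range. Taking 6.3 kcal/mol off the electronic barrier of each of these steps gave the one in free energy to within 2.2 kcal/mol in at least four cases in five: the margin to keep. Applied here the rule yields 81.5 kcal/mol, the calculation 81.4 kcal/mol; that leaves 0.1 kcal/mol, which is inside the margin. This step's electronic barrier is better taken from ωB97M-V/def2-TZVP, which on the same geometries gives 95.5 kcal/mol.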